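The ring in which the bonds change has six atoms at the transition state, a boat, and all six can be picked out in the reaction `C[C:9]([S:2][CH2:4][CH:1]=[CH2:8])=[CH2:3]>>C[C:9](=[S:2])[CH2:3][CH2:8][CH:1]=[CH2:4]`. Start on the left. The starting material is an open chain with sulfur in the middle. S2 holds two carbons, C9 on one side and C4 on the other. C9 carries a methyl group and a double bond to C3, a methylene end. C4 is a methylene group joined to C1, and C1 has a double bond to C8, a second methylene end. So the sulfide has a carbon-carbon double bond on each side of sulfur, one attached directly and one set off by a single methylene group. Walking along the chain gives C3, C9, S2, C4, C1, C8, and the two methylene ends, C3 and C8, are the two ends of that stretch.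

Now the right-hand side. The two ends are bonded to each other: C3-C8 is the new bond, and it is a carbon-carbon bond. S2-C4 breaks. Sulfur stays on C9 alone, as a carbon-sulfur double bond, and C9 keeps its methyl group. C3 and C8 are now neighbouring methylene groups in the chain. C4, which was the carbon on sulfur, has become a methylene end, double-bonded to C1. The three-carbon allyl unit has thus changed its point of attachment: it was held to sulfur through C4 and is now held to carbon through C8. No atom comes in and none leaves, so reactant and product are isomers. A sulfide goes in, a thioketone comes out. What does it cost to pass through that boat?

Each number in a solvent rests on single points at the gas-phase geometries, in electronic energy at B3LYP-D3(BJ)/def2-SVP, and is set against the gas phase; the barrier is counted from the minimum at the reactant end of the path; up to 0.5 kcal/mol counts as about the same. In the calculation the step has a barrier of 23.8 kcal/mol in the gas phase. With the conductor-like model, acetonitrile lowers the barrier by 0.8 kcal/mol; toluene lowers it by 0.4 kcal/mol: the second counts as about the same as in the gas phase. With SMD, acetonitrile lowers the barrier by 1.0 kcal/mol; toluene lowers it by 0.8 kcal/mol. The conductor-like model and SMD lie within 0.5 kcal/mol of each other in the barrier, for each solvent. By charge is meant the IAO charge. The labelled atoms are, as drawn, the six of the chain from C3 to C8: C3-C8 forms, S2-C4 breaks, C9-S2 rises to a double bond, C4-C1 rises to a double bond, C3-C9 drops to a single bond and C1-C8 drops to a single bond. At the transition state the labelled atoms bear 0.25 e less charge, signs aside, than at the reactant end of the path. Take 100 steps computed alike whose labelled atoms bear over 0.10 e less charge, signs aside, at the transition state: acetonitrile in the conductor-like model lowers the barrier in 31 of them, leaves it about the same in 38 and raises it in 31; this step is among the 31 with the lower barrier; in SMD acetonitrile lowers this step's barrier. B3LYP-D3(BJ)/def2-SVP puts this step's gas-phase barrier too low: on the same geometries ωB97M-V/def2-TZVP gives 31.6 kcal/mol.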